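`FC(F)(F)c1ccc([C@@H:8]([CH2:7][CH:4]=[CH2:6])[CH:3]=[CH2:9])cc1`

One bond to make, C6-C9, and one to break, C7-C8: that is the job in `FC(F)(F)c1ccc([C@@H:8]([CH2:7][CH:4]=[CH2:6])[CH:3]=[CH2:9])cc1>>FC(F)(F)c1ccc(/[CH:8]=[CH:3]\[CH2:9][CH2:6][CH:4]=[CH2:7])cc1`. Read the drawing the way you would read a substrate before planning a run. C8 carries a hydrogen, the aryl ring with its trifluoromethyl group, and two carbon arms. One arm is C3, double-bonded to the methylene end C9. The other is C7, a methylene that runs on to C4, which is double-bonded to the methylene end C6. So the two ends of the two alkenes are the atoms that get joined. In the drawn product, C4-C7 rises to a double bond and C8-C3 rises to a double bond, while C6-C4 drops to a single bond and C3-C9 drops to a single bond. The aryl ring stays on C8 throughout.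

As drawn, from left to right, this step is a Cope rearrangement.

The saddle point and the minima on both sides were optimised at B3LYP-D3(BJ)/def2-SVP in gas phase. At the saddle point, the six reacting atoms form a ring, and its shape is a chair. Every other level here is a single point on those geometries. Two questions are open. How high is the barrier for this one saddle point, and how far does that number differ from level to level?

For the numbers that now come, unless the sentence names something else, read every energy as electronic energy at B3LYP-D3(BJ)/def2-SVP in the gas phase and every barrier as measured from the minimum at the reactant end of the path. On the level of the geometry itself, the calculation arrives at a barrier that comes to 30.5 kcal/mol in electronic energy above the minimum at the reactant end of the path at B3LYP-D3(BJ)/def2-SVP in the gas phase. Beside it stands a -4.2 kcal/mol reaction energy in electronic energy between the minima at the two ends of the path at B3LYP-D3(BJ)/def2-SVP in the gas phase.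

Now take the dispersion term away and leave the basis set alone. That level has a barrier that comes to 33.0 kcal/mol in electronic energy above the minimum at the reactant end of the path at B3LYP/def2-SVP//B3LYP-D3(BJ)/def2-SVP in the gas phase. For the two ends of the path, it has a -5.8 kcal/mol reaction energy in electronic energy between the minima at the two ends of the path at B3LYP/def2-SVP//B3LYP-D3(BJ)/def2-SVP in the gas phase. What does the dispersion term do to this barrier? At B3LYP-D3(BJ)/def2-SVP, in electronic energy, the D3(BJ) dispersion term lowers the barrier, counted from the minimum at the reactant end of the path, by 2.5 kcal/mol.

Next, put the dispersion term back and change the basis set. This single point yields a barrier that comes to 29.9 kcal/mol in electronic energy above the minimum at the reactant end of the path at B3LYP-D3(BJ)/6-31G(d)//B3LYP-D3(BJ)/def2-SVP in the gas phase. The overall step comes out as a -4.5 kcal/mol reaction energy in electronic energy between the minima at the two ends of the path at B3LYP-D3(BJ)/6-31G(d)//B3LYP-D3(BJ)/def2-SVP in the gas phase. Set against the level of the geometry, with B3LYP-D3(BJ)/def2-SVP as the reference, B3LYP-D3(BJ)/6-31G(d)//B3LYP-D3(BJ)/def2-SVP moves the barrier, counted from the minimum at the reactant end of the path, by no more than 0.6 kcal/mol, in electronic energy in the gas phase: the two values count as about the same.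

The remaining level changes both the functional and the basis set. There the calculation has a barrier that comes to 37.9 kcal/mol in electronic energy above the minimum at the reactant end of the path at ωB97X-D/def2-TZVP//B3LYP-D3(BJ)/def2-SVP in the gas phase. The overall step stands at a -3.7 kcal/mol reaction energy in electronic energy between the minima at the two ends of the path at ωB97X-D/def2-TZVP//B3LYP-D3(BJ)/def2-SVP in the gas phase. How far is that barrier from the starting number? With B3LYP-D3(BJ)/def2-SVP as the reference, ωB97X-D/def2-TZVP//B3LYP-D3(BJ)/def2-SVP gives a barrier, counted from the minimum at the reactant end of the path, that is 7.4 kcal/mol higher, in electronic energy in the gas phase.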